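In `C[C:8](C)=[O+:1][O-:2].Fc1cccc(C[OH:3])c1>>C[C:8](C)([O:1][OH:2])[O:3]Cc1cccc(F)c1` two bonds have to be made, C8-O3 and O2-H3, and one has to be broken, O3-H3. As drawn, from left to right, this step is a gas-phase addition of the O-H bond of a single water or alcohol molecule across a carbonyl oxide.

On the left stands `C[C:8](C)=[O+:1][O-:2]`: C8 carries two methyl groups and a double bond to O1, O1 bears the formal positive charge, and the terminal O2 bears the formal negative charge. Beside it stands the alcohol `[OH:3]Cc1cccc(F)c1`, whose hydroxyl group holds O3 and H3 and whose methylene carbon joins a benzene ring with a fluorine atom meta to it. Three oxygen atoms take part: O1 and O2 from the carbonyl oxide, O3 from the alcohol.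

On the right stands `C[C:8](C)([O:1][OH:2])[O:3]Cc1cccc(F)c1`: C8 now carries four single bonds, to two methyl carbons, to O1 and to O3. O1 keeps its bond to O2, the former H3 sits on O2, and the formal charges are gone. C8-O1 drops to a single bond. The two methyl groups, the methylene carbon and the ring with its fluorine atom are drawn alike on both sides. Read from the drawings, O3 has to reach C8, and H3 has to pass from O3 to O2.

Barriers are counted from the complex of the two partners; unless something else is named they are given in electronic energy, in the gas phase, at B3LYP-D3(BJ)/def2-SVP. Bond orders are Wiberg bond orders in the IAO basis. On the carbon side the bond to look at is C8-O3; on the hydrogen side there are O2-H3 and O3-H3. At 2% of the stretch of the path in which the bonds change the electronic energy at B3LYP-D3(BJ)/def2-SVP in the gas phase is 6.1 kcal/mol above the complex of the two partners, with C8-O3 at 2.31 Å (bond order 0.11), O2-H3 at 1.73 Å (0.14), O3-H3 at 1.00 Å (0.74).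

Where does the transition state lie on that stretch? The transition state lies at 34% of the stretch of the path in which the bonds change.

How high does it stand? The climb comes out as an 8.9 kcal/mol barrier in electronic energy above the complex of the two partners at B3LYP-D3(BJ)/def2-SVP in the gas phase. Beside it stands an 8.6 kcal/mol barrier in electronic energy above the complex of the two partners at ωB97M-V/def2-TZVP//B3LYP-D3(BJ)/def2-SVP in the gas phase.

How far have the bonds changed at the transition state? The three forming and breaking bonds have made 28% of their change in bond order at the transition state, on average: by that measure (under 40% early, over 60% late) it is early; where it lies on the way, in per cent of the stretch, is another measure.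

The atom to look at next is H3. At 50% of the stretch of the path in which the bonds change the electronic energy at B3LYP-D3(BJ)/def2-SVP in the gas phase is 1.6 kcal/mol above the complex of the two partners, with C8-O3 at 1.90 Å (bond order 0.57), O2-H3 at 1.03 Å (0.65), O3-H3 at 1.47 Å (0.22). At 50% of that stretch the path is not yet at its end: the energy there lies 28.9 kcal/mol above the minimum at the product end of the path. The calculation finds a reaction energy in electronic energy between the minima at the two ends of the path at B3LYP-D3(BJ)/def2-SVP in the gas phase that comes to -27.3 kcal/mol.

Do O2-H3 and O3-H3 change together or one after the other? Along the path O2-H3 and O3-H3 change together.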